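Bonds to make and break in `c1ccc(C[S:5][O:9][CH2:7][C:3]#[CH:6])cc1>>c1ccc(C[S@:5]([CH:6]=[C:3]=[CH2:7])=[O:9])cc1`: C6-S5 forms and C7-O9 breaks. Reading the left side, S5 carries the benzyl group and O9, O9 is bonded to the methylene carbon C7, C7 is joined to C3, and C3 is triple-bonded to the terminal carbon C6. On the right, S5 still carries the benzyl group, O9 is double-bonded to S5, and C6, C3 and C7 make a chain of two cumulated double bonds with C7 as a methylene end. As drawn, C3-C7 rises to a double bond, C6-C3 drops to a double bond, and O9-S5 rises to a double bond. At the transition state the reacting atoms form a ring of five atoms.

As drawn, from left to right, this step is a [2,3]-sigmatropic rearrangement of a propargylic sulfenate to an allenyl sulfoxide.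

What I want pinned down is what "the barrier" of this one saddle point means. How high is it in bare electronic energy? Where does it land once vibrations and temperature enter? How far does it travel between levels of theory on fixed geometries? What does a continuum medium do to it?

I need a convention for all of that: unless something else is named, an energy here is an electronic energy at ωB97M-V/def2-TZVP on geometries from B3LYP-D3(BJ)/def2-SVP in the gas phase, and a barrier is counted from the reactant at its lowest located minimum. For the saddle point the calculation gives a barrier in electronic energy above the reactant at its lowest located minimum at ωB97M-V/def2-TZVP//B3LYP-D3(BJ)/def2-SVP in the gas phase that comes to 23.1 kcal/mol.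

Now up the ladder of energy kinds. The next rung is a barrier in electronic energy with zero-point energy above the reactant at its lowest located minimum at ωB97M-V/def2-TZVP//B3LYP-D3(BJ)/def2-SVP in the gas phase that comes to 21.7 kcal/mol. Enthalpy comes next, with a barrier in enthalpy above the reactant at its lowest located minimum at ωB97M-V/def2-TZVP//B3LYP-D3(BJ)/def2-SVP in the gas phase that comes to 21.3 kcal/mol. The harmonic treatment of free energy has a barrier in free energy (harmonic, 1 atm) above the reactant at its lowest located minimum at ωB97M-V/def2-TZVP//B3LYP-D3(BJ)/def2-SVP in the gas phase that comes to 22.9 kcal/mol. Handling the low modes after Grimme, the calculation has a barrier in free energy (low modes after Grimme, 1 atm) above the reactant at its lowest located minimum at ωB97M-V/def2-TZVP//B3LYP-D3(BJ)/def2-SVP in the gas phase that comes to 22.3 kcal/mol.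

The standard state of a free energy for a dissolved species is the reference concentration at which that species is counted. On that footing the harmonic treatment shows a barrier in free energy (harmonic, 1 M) above the reactant at its lowest located minimum at ωB97M-V/def2-TZVP//B3LYP-D3(BJ)/def2-SVP in the gas phase that comes to 22.9 kcal/mol. The low-mode treatment shows a barrier in free energy (low modes after Grimme, 1 M) above the reactant at its lowest located minimum at ωB97M-V/def2-TZVP//B3LYP-D3(BJ)/def2-SVP in the gas phase that comes to 22.3 kcal/mol.

Now the same geometries at other levels. Keeping the structures of the saddle point and of the minima on both sides as B3LYP-D3(BJ)/def2-SVP gave them, the barrier in electronic energy above the reactant at its lowest located minimum in the gas phase is 21.4 kcal/mol at B3LYP-D3(BJ)/def2-SVP, 17.1 kcal/mol at B3LYP-D3(BJ)/def2-TZVP, 27.1 kcal/mol at M06-2X/6-31G(d) and 23.1 kcal/mol at ωB97M-V/def2-TZVP. Taking the geometry's own level as the reference, in electronic energy in the gas phase, the change from B3LYP-D3(BJ)/def2-SVP to B3LYP-D3(BJ)/def2-TZVP//B3LYP-D3(BJ)/def2-SVP lowers the barrier, counted from the reactant at its lowest located minimum, by 4.3 kcal/mol. The second comparison from that reference: in electronic energy in the gas phase, the change from B3LYP-D3(BJ)/def2-SVP to M06-2X/6-31G(d)//B3LYP-D3(BJ)/def2-SVP raises the barrier, counted from the reactant at its lowest located minimum, by 5.7 kcal/mol.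

Last come the continuum media. With the first model, going from the gas phase to a conductor-like polarizable continuum model of acetonitrile at B3LYP-D3(BJ)/def2-SVP, in electronic energy, moves the barrier, counted from the reactant at its lowest located minimum, by 0.1 kcal/mol, which counts as about the same. With the second model of that solvent, going from the gas phase to the SMD (solvation model based on density) continuum model of acetonitrile at B3LYP-D3(BJ)/def2-SVP, in electronic energy, moves the barrier, counted from the reactant at its lowest located minimum, by 0.1 kcal/mol, which counts as about the same. The other solvent gets the same two comparisons. Here going from the gas phase to a conductor-like polarizable continuum model of toluene at B3LYP-D3(BJ)/def2-SVP, in electronic energy, moves the barrier, counted from the reactant at its lowest located minimum, by 0.1 kcal/mol, which counts as about the same. And going from the gas phase to the SMD (solvation model based on density) continuum model of toluene at B3LYP-D3(BJ)/def2-SVP, in electronic energy, moves the barrier, counted from the reactant at its lowest located minimum, by 0.1 kcal/mol, which counts as about the same.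

Where does the step lead? To the allenyl sulfoxide `C=C=C[S@](=O)Cc1ccccc1`. The step has a 2.3 kcal/mol reaction energy in electronic energy between the minima at the two ends of the path at B3LYP-D3(BJ)/def2-SVP in the gas phase. The step also has a -4.5 kcal/mol reaction energy in electronic energy between the minima at the two ends of the path at ωB97M-V/def2-TZVP//B3LYP-D3(BJ)/def2-SVP in the gas phase.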